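`C[C@H](c1c(F)c(F)c(F)c(F)c1F)[CH:2]=[O+:7][BH3-:3]`

Next to the reacting carbon C2 stands a stereocentre bearing a methyl group, a pentafluorophenyl ring and one hydrogen, and on the oxygen O7 stands a boron, B3, with three hydrogens: `C[C@H](c1c(F)c(F)c(F)c(F)c1F)[CH:2]=[O+:7][BH3-:3]>>C[C@H](c1c(F)c(F)c(F)c(F)c1F)[CH2:2][O:7][BH2:3]`. As drawn, from left to right, this step is a hydride shift from boron to carbon in the Lewis adduct of a borane and a carbonyl compound.

The reactant, `[BH3-:3][O+:7]=[CH:2][C@H](C)c1c(F)c(F)c(F)c(F)c1F`, is an aldehyde whose carbonyl oxygen is bound to a borane. C2 is the carbonyl carbon: it carries one hydrogen, the stereocentre and a double bond to O7. O7 has two neighbours, C2 and B3, and a formal positive charge. B3 has a formal negative charge and carries three hydrogens, of which H3 is the one that moves; the other two are drawn on boron on both sides of the arrow. The fluorinated ring is joined to the stereocentre through one of its six carbons, and each of the other five bears a fluorine. Neither this ring nor the methyl group holds a reacting atom. The stereocentre is drawn with the same configuration on both sides of the arrow, and none of its bonds changes.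

Three heavy atoms take part, C2, O7 and B3, and H3 passes between two of them. The B3-H3 bond breaks, and the new H3-C2 bond forms. C2-O7 drops to a single bond. In the product, `[BH2:3][O:7][CH2:2][C@H](C)c1c(F)c(F)c(F)c(F)c1F`, C2 bears two hydrogens, the former H3 and the one it already had, B3 bears two hydrogens and has three neighbours in all, and the formal charges on O7 and B3 are gone.

Barriers from the reactant at its lowest located minimum, in electronic energy, in the gas phase, on geometries optimised at B3LYP-D3(BJ)/def2-SVP. This step's barrier is 13.9 kcal/mol at M06-2X/def2-TZVP and 13.7 kcal/mol at ωB97M-V/def2-TZVP: it moves by -0.2 kcal/mol. Eight of ten of the 120 steps of its class computed alike show a move between -0.3 kcal/mol and +0.4 kcal/mol, with a median of 0.0 kcal/mol: this step lies inside that span. The class's median move, 0.0 kcal/mol, is small: what counts on a next step of this class computed alike is the allowance: the barrier at M06-2X/def2-TZVP with the median added came within 0.4 kcal/mol of the barrier at ωB97M-V/def2-TZVP in eight of ten or more of these steps. For this step the sum is 13.9 kcal/mol and the barrier at ωB97M-V/def2-TZVP 13.7 kcal/mol: 0.2 kcal/mol apart, within the allowance; taken as it is, the barrier at M06-2X/def2-TZVP misses that at ωB97M-V/def2-TZVP by 0.2 kcal/mol; this step is one of the 120 steps counted.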